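How high is the barrier when a trifluoromethyl radical bonds to the vinyl group of this tertiary alcohol? The reaction as drawn: `COc1ccc([C@@](C)(O)c2nc([CH:4]=[CH2:2])nc3ccccc23)cc1.F[C:6](F)F>>COc1ccc([C@@](C)(O)c2nc([CH:4][CH2:2][C:6](F)(F)F)nc3ccccc23)cc1`. The drawing shows an addition of a carbon radical to the methylene end of a vinyl arene.

Begin with the labels. C2 is the terminal carbon of the vinyl group and carries two hydrogens. C4 carries one hydrogen and sits on the ring carbon between the two ring nitrogens. C6 is the radical carbon, with three fluorines on it. One new bond appears, C2-C6. C2-C4 turns into a single bond. In the product, C4 keeps its one hydrogen and carries the unpaired electron, right next to the ring. The alcohol carbon, with its methyl, hydroxyl and methoxyphenyl groups, sits on a different carbon of the same ring, and none of its bonds change as drawn.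

Two questions come straight from this drawing. How close does C6 come to C2 at the saddle point? And how much has C2-C4 stretched there?

The vinyl group carries a C2-C4 distance of 1.33 Å at the reactant end of the path. The two partners meet with a C2-C6 length of 2.48 Å at the transition state and C2-C4 measuring 1.34 Å at the saddle point. Then the new chain shows a C2-C6 distance of 1.51 Å at the path's end and C2-C4 measuring 1.49 Å in the path's last minimum.

Those are the lengths. What does the saddle point cost, and where does the step finish? For the energies, barriers count from the partners' complex, as gas-phase free energy (298 K, 1 atm, low modes after Grimme). Behind both energies and geometries stands OrbMol v2, which is a neural network potential. Getting the radical onto C2 takes a 3.6 kcal/mol barrier. The step closes with a reaction energy of -39.6 kcal/mol from one end of the path to the other. One conformer and arrangement of the partners was followed, and a lower one may exist. The potential approximates ωB97M-V with def2-TZVPD.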